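`Clc1ccccc1/[CH:7]=[S+:2]/[O-:6].CS[CH:3]=[CH2:8]>>CS[C@H:3]1[C@H:7](c2ccccc2Cl)[S:2][O:6][CH2:8]1`

`Fc1c(F)c(F)c(/[CH:7]=[S+:2]/[O-:6])c(F)c1F.CS[CH:3]=[CH2:8]>>CS[C@H:3]1[C@H:7](c2c(F)c(F)c(F)c(F)c2F)[S:2][O:6][CH2:8]1`

Read from left to right, both reactions drawn here are of one class: each is a 1,3-dipolar cycloaddition of a sulfine (a thiocarbonyl oxide) to an alkene.

The 2-chlorophenyl member and the pentafluorophenyl member share one alkene, methyl vinyl sulfide, and one reacting core. In that alkene, C3 carries the methylthio group and C8 is the methylene end, with a double bond C3-C8 between them. The other partner in each member is a sulfine, a chain of three atoms, C7, S2 and O6, in which C7 is double-bonded to S2, S2 bears a formal positive charge and O6, bonded to S2, a formal negative one. C7 also carries one hydrogen and one aryl ring. In both members two bonds form: C7-C3 and O6-C8. C7-S2 drops to a single bond, and C3-C8 drops to a single bond. The drawing shows no bond breaking outright, and the formal charges on S2 and O6 are gone in the products. The one group that is changed is the aryl ring on C7, an atom that gains a bond: a 2-chlorophenyl group in one member, with its chlorine on the ring carbon next to the point of attachment, and a pentafluorophenyl group in the other, with fluorine on all five free ring carbons. Each product is a saturated ring of five atoms, running S2, O6, C8, C3, C7 and closing on S2, with the methylthio group on C3 and the aryl group on C7.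

Which barrier is the lower is said only for gaps over 1.0 kcal/mol; one set of geometries, from B3LYP-D3(BJ)/def2-SVP, serves both levels; for either member a barrier is the height above the separated molecules; the numbers compared are electronic energies in the gas phase. The members are compared by their exo transition states, and the endo ones are left out. For the 2-chlorophenyl member the barrier at B3LYP/def2-SVP is 21.3 kcal/mol, for the pentafluorophenyl member it is 21.3 kcal/mol: the two are the same to the tenth, too close to call. At B3LYP-D3(BJ)/def2-SVP the barrier is 9.2 kcal/mol for the 2-chlorophenyl member and 11.0 kcal/mol for the pentafluorophenyl member; the 2-chlorophenyl member's is the lower by 1.8 kcal/mol. The change from B3LYP/def2-SVP to B3LYP-D3(BJ)/def2-SVP moves the 2-chlorophenyl member's barrier by -12.1 kcal/mol and the pentafluorophenyl member's by -10.3 kcal/mol; the pentafluorophenyl member's barrier less the 2-chlorophenyl member's makes a gap of 0.0 kcal/mol before the change and of +1.8 kcal/mol after, a move of 1.8 kcal/mol. Across 436 counted pairs of 356 reactions in this class, a barrier's move has a median size of 10.2 kcal/mol, a gap's move one of 0.6 kcal/mol, and eight of ten gaps move by no more than 1.1 kcal/mol; the order that is called at B3LYP/def2-SVP, in 280 pairs, stands at B3LYP-D3(BJ)/def2-SVP in 250, is turned round in none and is too close to call in 30; this pair is one of those counted. Where a further pair of the class comes in, carry the gap over from B3LYP/def2-SVP to B3LYP-D3(BJ)/def2-SVP unchanged and allow 1.1 kcal/mol, which covers eight cases of ten; against a gap's 0.6 kcal/mol, a barrier's own median move is 10.2 kcal/mol: twice as much or more; these numbers are on the change of level alone, not on how true either level is. This pair's gap moves by 1.8 kcal/mol, beyond the allowance of 1.1 kcal/mol; the order of the two is too close to call at B3LYP/def2-SVP and called at B3LYP-D3(BJ)/def2-SVP, with the 2-chlorophenyl member the lower.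

How often such an estimate holds was counted on some computed cases of the class; for further cases it may hold less often.

A basis as small as def2-SVP describes oxidised sulfur poorly. The barriers are better taken from ωB97M-V/def2-TZVP, which on the same geometries gives 20.7 kcal/mol for the 2-chlorophenyl member and 22.6 kcal/mol for the pentafluorophenyl member.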